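Groups at the reacting atoms, straight off the drawing `C[C:4]#[N+:9][O-:8].Fc1ccc([C:2](c2ccccc2)=[S:6])cc1>>C[C:4]1=[N:9][O:8][C@@:2](c2ccccc2)(c2ccc(F)cc2)[S:6]1`: C4 carries a methyl group, and C2 carries a phenyl ring and a second phenyl ring with fluorine para to its bond to C2. Nothing else sits on either atom apart from the partners named next. The molecule with C4 is a nitrile oxide: a chain of three atoms, with C4 triple-bonded to N9 and N9 single-bonded to O8. N9 has a formal positive charge and O8 a formal negative charge. The molecule with C2 is a diaryl thioketone, with C2 double-bonded to S6 and nothing further on S6.

Two bonds form: C4-S6 joins the carbon end of the chain to the sulfur, and O8-C2 joins the oxygen end to the thiocarbonyl carbon. In the same step C4-N9 drops to a double bond and S6-C2 drops to a single bond.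

The product has a new five-membered ring and carries no formal charges. C2 now bears O8 and S6 beside its two aryl rings, four different substituents, and the drawing gives it a defined configuration. C4 now bears S6 and a double bond to N9.

A card (a summary in numbers, counted over reactions of one class) of this reaction's class rests on 34 reactions that we have computed ourselves; each is, as drawn, a 1,3-dipolar cycloaddition of a nitrile oxide to a thiocarbonyl group; without exception they pair a nitrile oxide with a thioaldehyde whose thioformyl group stands on a saturated carbon or an aromatic ring, or a thioketone; each holds 11 to 21 non-hydrogen atoms in all. Electronic energies throughout, at ωB97M-V/def2-TZVP//B3LYP-D3(BJ)/def2-SVP in the gas phase; barriers are measured from the separated molecules. 3.5 kcal/mol is the card's median barrier, and 1.7 kcal/mol to 5.5 kcal/mol holds eight of ten of its barriers. Estimating each member by the median of all the others gives a mean absolute error of 1.2 kcal/mol, and 79% of the members come out within two kcal/mol. Made without this reaction, the estimate is 3.5 kcal/mol. 5.4 kcal/mol is the barrier from this reaction's own calculation. That lies at the upper edge of the span of the card's middle eight tenths, within 0.1 kcal/mol of that end. Estimate and calculation lie 1.9 kcal/mol apart, the estimate too low; on the mean the card errs by 1.2 kcal/mol, so this miss is the larger. At the saddle point, C4-S6 spans 2.35 Å to 2.49 Å over the card's middle eight tenths, is estimated at 2.43 Å and calculated at 2.35 Å; O8-C2 spans 2.34 Å to 2.57 Å over the card's middle eight tenths, is estimated at 2.47 Å and calculated at 2.49 Å.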